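Let us begin with what we can draw on the board. Here is the first reaction, `C[C@@H:8](c1cccc(C(F)(F)F)c1)[OH:9].FC[CH:4]=[O:2]>>C[C:8](c1cccc(C(F)(F)F)c1)=[O:9].FC[CH2:4][OH:2]`, and beside it we write the second alcohol, `COC[C@H:8](C)[OH:9]`, which meets the same aldehyde, `[O:2]=[CH:4]CF`. In both alcohols, C8 carries a methyl group, the hydroxyl group and H8. The group we vary stands directly on C8, an atom that gains or loses bonds in this step: a 3-(trifluoromethyl)phenyl ring in one member, a methoxymethyl chain in the other. As drawn, H8-C8 and O9-H9 break, H8-C4 and H9-O2 form, C8-O9 rises to a double bond and C4-O2 drops to a single bond.

The forecaster reasoned that C8 would take on a share of positive charge in the transition state. It expected the aromatic ring to conjugate with that charge and with the forming carbon-oxygen double bond. It reasoned that the meta trifluoromethyl group would trim that stabilization but would not remove it. It thought the ether oxygen of the methoxymethyl group could only withdraw inductively. The forecaster concluded that the 3-(trifluoromethyl)phenyl member would have the lower barrier, and it guessed a size for the gap.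

We now bring in the calculation: the setting, unless another is named: electronic energy, ωB97M-V/def2-TZVP//B3LYP-D3(BJ)/def2-SVP, the gas phase, with a barrier measured from the separated molecules. On the direction of the change: the blind forecast that the 3-(trifluoromethyl)phenyl member would have the lower barrier holds: the barrier in electronic energy above the separated molecules at ωB97M-V/def2-TZVP//B3LYP-D3(BJ)/def2-SVP in the gas phase for the 3-(trifluoromethyl)phenyl member, 23.9 kcal/mol, is lower than that for the methoxymethyl member, 27.1 kcal/mol. The blind forecast of 2.5 kcal/mol for the gap by which the 3-(trifluoromethyl)phenyl member would lie below the other, both barriers taken in electronic energy above the separated molecules at ωB97M-V/def2-TZVP//B3LYP-D3(BJ)/def2-SVP in the gas phase, came out 0.7 kcal/mol too small, which counts as a hit. Going from one member to the other, the barrier in electronic energy above the separated molecules at ωB97M-V/def2-TZVP//B3LYP-D3(BJ)/def2-SVP in the gas phase of the methoxymethyl member lies 3.2 kcal/mol above that of the 3-(trifluoromethyl)phenyl member.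

Now we look at each transition state in turn, and for that we note that the charges are IAO charges and the bond orders are of Wiberg's kind, in the IAO basis, at B3LYP-D3(BJ)/def2-SVP. The change sits on C8. The next two bonds to ask about are H8-C8 and H8-C4, both on H8. H8-C8 and H8-C4 are about equally far along at the transition state of the 3-(trifluoromethyl)phenyl member, and at the transition state of the methoxymethyl member, H8-C8 and H8-C4 are about equally far along.

Then we move to the oxygen end of C8 and take O9-H9 alone: the share of its change in bond order that O9-H9 has made at the transition state of the methoxymethyl member, 46%, is larger than that at the transition state of the 3-(trifluoromethyl)phenyl member, 40%. At the other end of H9 stands H9-O2, where H9-O2 stands at 41% of its change in bond order at the transition state of the 3-(trifluoromethyl)phenyl member, and H9-O2 stands at 46% of its change in bond order at the transition state of the methoxymethyl member. Within each member we compare the two bonds on H9: at the transition state of the 3-(trifluoromethyl)phenyl member, H9-O2 and O9-H9 are about equally far along, and at the transition state of the methoxymethyl member, H9-O2 and O9-H9 are about equally far along.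

What about the place of the saddle point on the path? Here the transition state is central in both members. The remaining shares and the charges can go in one line on the board: the two members are about the same in the share of its change in bond order that H8-C4 has made, the share of its change in bond order that H8-C8 has made, the charge on H8, the charge on C8, the charge on O9, the charge on H9, the charge on C4 and the charge on O2, all at the transition state.

Where does the step end? We write down that the reaction energy in electronic energy between the separate, relaxed molecules of the two sides at ωB97M-V/def2-TZVP//B3LYP-D3(BJ)/def2-SVP in the gas phase for the 3-(trifluoromethyl)phenyl member, -8.9 kcal/mol, is lower than that for the methoxymethyl member, -4.8 kcal/mol. One last look at the pair of barriers: the barrier in electronic energy above the separated molecules at B3LYP-D3(BJ)/def2-SVP in the gas phase for the methoxymethyl member, 16.5 kcal/mol, is higher than that for the 3-(trifluoromethyl)phenyl member, 13.2 kcal/mol.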